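`CC[S@:8](=[O:3])[S:1][CH:7](C)C`

In the reactant, S8 carries an ethyl group and a doubly bonded oxygen, O3. S1 links S8 to C7, a carbon that bears two methyl groups and the hydrogen H7. The reaction as drawn is `CC[S@:8](=[O:3])[S:1][CH:7](C)C>>CC[S:8][OH:3].C[C:7](C)=[S:1]`. As drawn, from left to right, this step is a syn elimination of a thiosulfinate over five centres, giving a thiocarbonyl compound and a sulfenic acid. H7-O3 forms, while H7-C7 and S1-S8 break; C7-S1 rises to a double bond and S8-O3 drops to a single bond. The reacting atoms form a ring of five atoms at the transition state: H7, O3, S8, S1 and C7.

From the structures one would expect a loop that would allow a nearly linear hydrogen transfer. The forecaster reasoned that a full sigma bond would break while only a weak pi bond to sulfur would form. It reasoned that the weak sulfur-sulfur bond should give way easily and moderate that cost. The forecaster expected the step to be uphill in electronic energy even with two molecules formed. The forecaster argued that a strong bond between carbon and hydrogen and a sulfur-sulfur bond would be lost for a bond between oxygen and hydrogen and a weak carbon-sulfur pi bond. It thought that a thioketone should be less stable than its oxygen counterpart.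

For the energies below, unless something else is named, barriers are counted from the reactant at its lowest located minimum and given in electronic energy, in the gas phase, at ωB97M-V/def2-TZVP//B3LYP-D3(BJ)/def2-SVP. The climb to the saddle point comes out as a 29.3 kcal/mol barrier in electronic energy above the reactant at its lowest located minimum at ωB97M-V/def2-TZVP//B3LYP-D3(BJ)/def2-SVP in the gas phase. The blind forecast of 32.0 kcal/mol for the barrier in electronic energy above the reactant at its lowest located minimum at ωB97M-V/def2-TZVP//B3LYP-D3(BJ)/def2-SVP in the gas phase proved 2.7 kcal/mol too high.

Zero-point energy comes in next, with a 25.4 kcal/mol barrier in electronic energy with zero-point energy above the reactant at its lowest located minimum at ωB97M-V/def2-TZVP//B3LYP-D3(BJ)/def2-SVP in the gas phase. Enthalpy appears as a 25.3 kcal/mol barrier in enthalpy above the reactant at its lowest located minimum at ωB97M-V/def2-TZVP//B3LYP-D3(BJ)/def2-SVP in the gas phase. The free energy then stands as a 25.7 kcal/mol barrier in free energy (harmonic, 1 atm) above the reactant at its lowest located minimum at ωB97M-V/def2-TZVP//B3LYP-D3(BJ)/def2-SVP in the gas phase. Changing the standard state gives a 25.7 kcal/mol barrier in free energy (harmonic, 1 M) above the reactant at its lowest located minimum at ωB97M-V/def2-TZVP//B3LYP-D3(BJ)/def2-SVP in the gas phase. The treatment of low modes after Grimme gives each vibration an entropy between that of a harmonic oscillator and that of a free rotor, closer to the rotor the softer the vibration, while zero-point energy and enthalpy stay harmonic. Treated in this way, the saddle point lies at a 25.4 kcal/mol barrier in free energy (low modes after Grimme, 1 atm) above the reactant at its lowest located minimum at ωB97M-V/def2-TZVP//B3LYP-D3(BJ)/def2-SVP in the gas phase. The changed standard state brings a 25.4 kcal/mol barrier in free energy (low modes after Grimme, 1 M) above the reactant at its lowest located minimum at ωB97M-V/def2-TZVP//B3LYP-D3(BJ)/def2-SVP in the gas phase.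

As for the level of theory, keeping the structures of the saddle point and of the minima on both sides as B3LYP-D3(BJ)/def2-SVP gave them, the barrier in electronic energy above the reactant at its lowest located minimum in the gas phase is 17.4 kcal/mol at B3LYP-D3(BJ)/def2-SVP, 20.0 kcal/mol at B3LYP/6-31G(d), 26.0 kcal/mol at PBE0-D3(BJ)/def2-TZVP, 29.2 kcal/mol at ωB97X-D/def2-TZVP and 29.3 kcal/mol at ωB97M-V/def2-TZVP. Taken against the geometry's own level, from B3LYP-D3(BJ)/def2-SVP to B3LYP/6-31G(d)//B3LYP-D3(BJ)/def2-SVP the barrier, counted from the reactant at its lowest located minimum, rises by 2.6 kcal/mol; both barriers are in electronic energy in the gas phase. Next in the series, from B3LYP-D3(BJ)/def2-SVP to PBE0-D3(BJ)/def2-TZVP//B3LYP-D3(BJ)/def2-SVP the barrier, counted from the reactant at its lowest located minimum, rises by 8.6 kcal/mol; both barriers are in electronic energy in the gas phase. Last, from B3LYP-D3(BJ)/def2-SVP to ωB97X-D/def2-TZVP//B3LYP-D3(BJ)/def2-SVP the barrier, counted from the reactant at its lowest located minimum, rises by 11.8 kcal/mol; both barriers are in electronic energy in the gas phase.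

The step has a 9.9 kcal/mol reaction energy in electronic energy between the minima at the two ends of the path at ωB97M-V/def2-TZVP//B3LYP-D3(BJ)/def2-SVP in the gas phase. It shows a 1.6 kcal/mol reaction energy in electronic energy between the minima at the two ends of the path at B3LYP-D3(BJ)/def2-SVP in the gas phase. It also shows a 16.9 kcal/mol reaction energy in electronic energy between the separate, relaxed molecules of the two sides at ωB97M-V/def2-TZVP//B3LYP-D3(BJ)/def2-SVP in the gas phase. The blind forecast of 15.0 kcal/mol for the reaction energy in electronic energy between the separate, relaxed molecules of the two sides at ωB97M-V/def2-TZVP//B3LYP-D3(BJ)/def2-SVP in the gas phase proved 1.9 kcal/mol too low, which counts as a hit.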